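Student: What does it take for this ring ketone to lose carbon monoxide, and how close can a forecast from the structures alone come: `CC[C:4]1=[CH:7][C@@H:1](C)[C:2](=[O:8])[CH2:5]1>>CC[C:4](/[CH:7]=[CH:1]\C)=[CH2:5].[C-:2]#[O+:8]`?

Tutor: The forecaster's first thought on seeing the structures was that the carbonyl carbon would depart and carry its oxygen along. Let us read the drawing carefully before going on. The reactant is a five-membered ring made of C1, C2, C5, C4 and C7. C2 holds the carbonyl oxygen O8 and is bonded to C1, which bears a methyl group, and to the methylene carbon C5. C4 bears an ethyl group and is double-bonded to C7. Both ring bonds to C2 break, C1-C2 and C5-C2, and C2 leaves with O8 as carbon monoxide, with C2-O8 rising to a triple bond. In what stays behind, C1-C7 rises to a double bond, C4-C5 rises to a double bond and C7-C4 drops to a single bond, so the four remaining ring carbons end up as a conjugated diene.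

As drawn, from left to right, this step is a cheletropic loss of carbon monoxide from a cyclic ketone to a diene.

What would the forecaster make of the cost? The forecaster reasoned that the conjugated diene taking shape would lend the climb some extra stabilization. It thought that the ethyl group on C4 and the methyl group on C1 would add to that stabilization. From this the forecaster inferred a definite figure for the barrier.

Next came the two breaking bonds. The forecaster assumed that they would stretch unequally. The forecaster reasoned that the secondary carbon C1 would support developing radical character better than the unsubstituted methylene C5. It expected C1-C2 to stretch further and C5-C2 to stay shorter. The forecaster pictured both bonds well beyond a normal single bond and the carbon-oxygen bond only partly shortened. It concluded that the transition state would be central.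

Now to what the calculation gives, beginning with a word on conventions: energies are given in electronic energy at ωB97M-V/def2-TZVP//B3LYP-D3(BJ)/def2-SVP in the gas phase, unless something else is named, and a barrier is counted from the reactant at its lowest located minimum. The balance of the whole step is a reaction energy of 27.2 kcal/mol in electronic energy between the separate, relaxed molecules of the two sides at ωB97M-V/def2-TZVP//B3LYP-D3(BJ)/def2-SVP in the gas phase. The climb comes out as a barrier of 60.6 kcal/mol in electronic energy above the reactant at its lowest located minimum at ωB97M-V/def2-TZVP//B3LYP-D3(BJ)/def2-SVP in the gas phase. The blind forecast of 48.0 kcal/mol for the barrier in electronic energy above the reactant at its lowest located minimum at ωB97M-V/def2-TZVP//B3LYP-D3(BJ)/def2-SVP in the gas phase came out 12.6 kcal/mol too low.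

Let us look at the bond to the methyl-bearing carbon. The optimised structures have C1-C2 at 1.54 Å at the reactant end of the path, then C1-C2 at 2.11 Å at the transition state. The forecast of 2.25 Å for C1-C2 came out 0.14 Å too long, which counts as a hit.

The bond to the methylene carbon runs from C5-C2 at 1.53 Å at the reactant end of the path to C5-C2 at 2.19 Å at the transition state. The forecast of 2.05 Å for C5-C2 came out 0.14 Å too short, which counts as a hit. Side by side, C1-C2 at the transition state, 2.11 Å, is shorter than C5-C2, 2.19 Å. The forecaster's guess that C1-C2 would stretch further than C5-C2 does not hold.

A second convention comes in here: bond orders are Wiberg bond orders in the IAO basis and charges are IAO charges, at B3LYP-D3(BJ)/def2-SVP. The departing carbon carries a charge of 0.39 e on C2 at the reactant end of the path, then a charge of 0.19 e on C2 at the transition state. Its two ring bonds compare directly: the bond order of C1-C2 at the transition state, 0.39, and that of C5-C2, 0.37, are about the same. Its link to oxygen appears as C2-O8 with a bond order of 2.25 at the transition state. Among the four carbons of the diene, the calculation has C1-C7 with a bond order of 1.39, C4-C5 with a bond order of 1.41 and C7-C4 with a bond order of 1.40.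

How far has each breaking bond come? C1-C2 stands at 59% of its change in bond order, and C5-C2 stands at 62% of its change in bond order. On average the two breaking bonds stand at 60% of their change in bond order. The blind forecast that the transition state would be central does not hold: the transition state is late.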